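A: Here is the step, with the bonds first. `[Cu:3]<-1(<-[P:2](c2ccccc2)(C)C)([B:1]2OCCO2)<-[CH:5](Cc2cc(OC)c(OC(=O)/C=C/c3ccc(cc3)C(C)C)cc2)=[CH2:4]1>>[Cu:3](<-[P:2](C)(C)c1ccccc1)[C@@H:5]([CH2:4][B:1]1OCCO1)Cc1cc(OC)c(cc1)OC(=O)/C=C/c1ccc(C(C)C)cc1`

B: By the drawing, C4-B1 forms while Cu3-B1 and Cu3-C4 break.

A: What sits on the metal?

B: The ligands of Cu3 at the start include dimethylphenylphosphine and a boryl group. Cu3 also holds the alkene C5-C4, and C5 carries a benzyl group whose ring bears a methoxy group and a cinnamate ester with an isopropyl group at its far end. B1 sits in a dioxaborolane ring, with both ring oxygens bonded to it. An arrow marks a ligand atom that lends electrons to the metal, and arrows from neighbouring carbons stand together for one side-on hold.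

A: The step is the shift of a boryl group from copper to the end carbon of a bound alkene.

B: And the spin?

A: The complex was computed as a singlet at all three points.

B: Both energies and geometries come from a neural network potential named OrbMol v2; OrbMol v2 aims to copy ωB97M-V/def2-TZVPD, and a small network trained at this level on similar steps corrected both geometries and energies.

A: And the other orientation of the alkene?

B: The direction of addition was set by the drawing and not found by the calculation, and the direction that puts Cu3 on C4 is not covered here.

A: Does the rest of the cycle appear?

B: Just this one step of the cycle was computed.

A: And the remainder of the molecule?

B: No other reactive group of the molecule was tried.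

A: The forecaster saw the structures, the type of step, the method and a remark on the start, and no number. The forecaster reasoned that the boryl group, a strong donor lying high in energy, pushed electron density through copper into the empty antibonding orbital of the alkene. It also judged that the vacant p orbital on boron accepted density from the terminal carbon, C4. The forecaster expected a nucleophilic attack of the copper-boron bond on a polarised alkene, with B1 moving onto the unhindered C4, copper sliding onto C5, and the benzyl-type substituent staying away from boron. It reasoned that the phosphine, a compact donor of moderate strength, kept copper electron-rich and caused little crowding. It judged that the ring oxygens weakened boron as an acceptor only somewhat, and it gave the distant ester portion a minor role through weak dispersion contacts. It expected an early to middling saddle point and a modest barrier, as the alkene was already bound and aligned, with the copper-boron bond only modestly stretched. It reasoned that trading a weak copper-boron bond and an alkene pi bond for a strong boron-carbon bond and a copper-alkyl bond made the step clearly downhill.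

B: And the energies?

A: The zero is the starting form, with gas-phase electronic energy. The path crosses a saddle point 15.6 kcal/mol above the start. One starting conformer lies behind the barrier.

B: On the barrier the forecaster said 11.0 kcal/mol, which is 4.6 kcal/mol too low.

A: And the end of the step?

B: The end lies 16.3 kcal/mol below the start. The forecast of -24.0 kcal/mol for the end minus the start lay 7.7 kcal/mol too low.

A: What do the bonds at copper do?

B: Cu3-B1 is 2.04 Å both at the start and at the saddle point. The guess for Cu3-B1 in the transition state, 2.13 Å, came out 0.09 Å too long. Cu3-C4 passes from 2.10 Å through 1.99 Å in the transition state to 2.94 Å. Cu3-C5 measures 2.00 Å in the transition structure, against 2.18 Å at the start and 1.98 Å at the end. Cu3-P2 comes to 2.17 Å at the saddle, against 2.28 Å at the start and 2.21 Å at the end.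

A: And the carbon and boron bonds?

B: C5-C4 is 1.37 Å at the start, 1.48 Å in the transition structure and 1.56 Å at the end. C4-B1 is 1.55 Å at the end. The saddle-point length of C4-B1 is left out, as the method fixes it less well.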